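`C[C:1](C)=[CH2:10].FC(F)(F)[C:5](=[O:6])[O:8][OH:4]>>C[C:1]1(C)[CH2:10][O:4]1.FC(F)(F)[C:5]([OH:6])=[O:8]`

`CS(=O)(=O)[C:1](C)=[CH2:10].FC(F)(F)[C:5](=[O:6])[O:8][OH:4]>>CS(=O)(=O)[C@@:1]1(C)[CH2:10][O:4]1.FC(F)(F)[C:5]([OH:6])=[O:8]`

The two reactions drawn here belong to one class: read from left to right, each is an epoxidation of an alkene by a peracid (the Prilezhaev reaction).

The single change between the two structures is one group on C1: the methyl member has a methyl group there, and the methylsulfonyl member has a methylsulfonyl group, attached through its sulfur. C1 takes a new bond to oxygen, so the changed group sits directly on a reacting atom. The rest of the alkene is common to both: C1 also carries a methyl group and is double-bonded to C10, a methylene end. That makes the methyl member's alkene isobutene and the methylsulfonyl member's alkene a vinyl sulfone.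

The oxidant is trifluoroperacetic acid in both members. Its carbonyl carbon C5 carries a trifluoromethyl group, is double-bonded to O6 and single-bonded to O8. O8 is joined to O4, and O4 carries H4.

Bond changes, for both members: C10-O4 and C1-O4 form, and O4-O8 and O4-H4 break. H4-O6 forms. C10-C1 drops to a single bond, C5-O6 drops to a single bond, and O8-C5 rises to a double bond.

Products: an epoxide and trifluoroacetic acid. The epoxide ring has three members, two carbons and one oxygen. In the methyl member, C1 of the epoxide carries two methyl groups. In the methylsulfonyl member, C1 carries a methyl and a methylsulfonyl group, and it is a stereocentre, drawn as one enantiomer.

Each structure is optimised at B3LYP-D3(BJ)/def2-SVP, and the harmonic frequencies are computed on it at the same level; no lower barrier is named where the two lie within 1.0 kcal/mol; either member's barrier starts from the separated molecules; the level B3LYP-D3(BJ)/def2-SVP and the gas phase hold for every barrier here; for the free energies every molecule counts as an ideal gas at 1 atm and 298.15 K; two freely moving molecules have become one body at the saddle point, which trades translation and rotation for vibration, and the free energy counts this trade where the electronic energy does not.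

In electronic energy one finds a barrier of 4.7 kcal/mol for the methyl member and of 8.2 kcal/mol for the methylsulfonyl member; the gap is 3.5 kcal/mol, and the lower barrier is the methyl member's.

In free energy the calculation gives 14.6 kcal/mol for the methyl member and 18.9 kcal/mol for the methylsulfonyl member: the two lie 4.3 kcal/mol apart, and the methyl member has the lower barrier.

The methyl member's barrier moves by +9.9 kcal/mol from electronic energy to free energy, the methylsulfonyl member's by +10.7 kcal/mol; the gap between the two, counted as the methylsulfonyl member's barrier less the methyl member's, changes from +3.5 kcal/mol to +4.3 kcal/mol, by 0.8 kcal/mol.

Over 551 counted pairs, made of 404 reactions of this class, by size, the median move is 10.9 kcal/mol for a barrier and 0.3 kcal/mol for a gap, and eight gaps of ten move by 0.8 kcal/mol or less; the order that is called in electronic energy, in 390 pairs, stands in free energy in 361, is turned round in none and is too close to call in 29; this pair is among those counted.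

Should a further pair of this class come up, the gap in free energy is estimated as the gap in electronic energy, plus or minus 0.8 kcal/mol in eight cases of ten; the barriers themselves move at least twice as far: 10.9 kcal/mol in the median against 0.3 kcal/mol; how true the harmonic treatment is lies outside these numbers.

Here the gap moves by 0.8 kcal/mol and so lies within the 0.8 kcal/mol that eight of ten keep; the order of the two holds, with the methyl member the lower in electronic energy as in free energy.

How often such an estimate holds was counted on some computed cases of the class; for further cases it may hold less often.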